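Reading the reactant as drawn, `C[C:1](=O)[O:5][C@H:4](C)[O:8]O`: C1 is an acetyl carbon, with a methyl group and a carbonyl oxygen on it, and its remaining single bond goes to O5, the ester oxygen. O5 links C1 to C4. C4 is a stereocentre carrying one hydrogen, a methyl group, O5 and O8. O8 is the inner oxygen of a hydroperoxy group, whose outer oxygen ends in a hydrogen. So C4 holds two oxygens, one from the acetate side and one from the peroxide side.

The whole step as drawn: `C[C:1](=O)[O:5][C@H:4](C)[O:8]O>>C[CH:4]=[O:5].C[C:1](=O)[O:8]O`. The steps of its class are taken from two public data sets and computed anew: those in which the same pattern of bonds between the same elements forms, breaks and changes in order.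

One molecule goes in and two come out. C1-O8 forms, and this is the one new single bond of the step. C1-O5 breaks, and C4-O8 breaks as well, so two bonds are lost. C4-O5 rises to a double bond. What is new in the products: C1 now bears O8 where it bore O5, with the hydroperoxy group sitting on the acetyl carbon, and this is peracetic acid, `C[C:1](=O)[O:8]O`. C4 and O5 are now the carbonyl group of acetaldehyde, `C[CH:4]=[O:5]`, and C4 has stopped being a stereocentre. The two methyl groups, the carbonyl oxygen on C1, the hydrogen on C4 and the peroxide link stay as drawn. At the saddle point the reacting atoms C1, O5, C4 and O8 form a ring of four atoms.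

Counted from the minimum at the reactant end of the path: electronic energies, gas phase, geometries from B3LYP-D3(BJ)/def2-SVP throughout. -3.6 kcal/mol: by so much this step's barrier moves from M06-2X/def2-TZVP, 55.3 kcal/mol, to ωB97M-V/def2-TZVP, 51.7 kcal/mol. The 112 steps of its class computed alike show -3.6 kcal/mol in the median for that change, eight of ten between -5.0 kcal/mol and -2.8 kcal/mol: this step lies inside that span. In eight of ten or more of these steps the class's median, added to the barrier at M06-2X/def2-TZVP, gave the barrier at ωB97M-V/def2-TZVP to within 1.4 kcal/mol: on a next step of the class computed alike allow for that much. For this step too the sum came within the allowance: 51.7 kcal/mol, 0.0 kcal/mol from its barrier at ωB97M-V/def2-TZVP; taken as it is, the barrier at M06-2X/def2-TZVP misses that at ωB97M-V/def2-TZVP by 3.6 kcal/mol; this step is itself among the 112 steps counted.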